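One bond forms and one breaks in `CC[C:1](CC)=[N+:8](C)[BH3-:6]>>CC[CH:1](CC)[N:8](C)[BH2:6]`: H6-C1 is the new bond, and B6-H6 is lost. C1 carries two ethyl groups, and N8 carries a methyl group and B6. As drawn, N8 bears a formal positive charge and B6 a formal negative one in the reactant, and both are neutral in the product, where C1-N8 drops to a single bond. The step drawn here, read from left to right, is a hydride shift from boron to carbon in the Lewis adduct of a borane and an imine. The step starts from the Lewis adduct of the borane and the imine, and the B-N bond stays; the saddle point and the path are computed here for that adduct alone, in the gas phase.

How high does the saddle point lie above the adduct? How does that figure move from one kind of energy to the next, and what do other levels make of the same geometries?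

For the discussion that follows, the setting, unless another is named: electronic energy, ωB97M-V/def2-TZVP//B3LYP-D3(BJ)/def2-SVP, the gas phase, with a barrier measured from the reactant at its lowest located minimum. On that footing, the step faces a barrier that comes to 25.8 kcal/mol above the reactant at its lowest located minimum, in electronic energy at ωB97M-V/def2-TZVP//B3LYP-D3(BJ)/def2-SVP in the gas phase.

Zero-point energy is the first term to enter, and it brings a barrier that comes to 24.4 kcal/mol above the reactant at its lowest located minimum, in electronic energy with zero-point energy at ωB97M-V/def2-TZVP//B3LYP-D3(BJ)/def2-SVP in the gas phase. Beside it, going from electronic energy to electronic energy with zero-point energy at B3LYP-D3(BJ)/def2-SVP in the gas phase lowers the barrier, counted from the reactant at its lowest located minimum, by 1.4 kcal/mol. Enthalpy comes next, with a barrier that comes to 24.0 kcal/mol above the reactant at its lowest located minimum, in enthalpy at ωB97M-V/def2-TZVP//B3LYP-D3(BJ)/def2-SVP in the gas phase. Alongside this, going from electronic energy to enthalpy at B3LYP-D3(BJ)/def2-SVP in the gas phase lowers the barrier, counted from the reactant at its lowest located minimum, by 1.8 kcal/mol.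

The free energy of activation is the difference in Gibbs energy between the saddle point and the reactant minimum, at a given temperature and standard state. For this step the calculation finds a barrier that comes to 25.4 kcal/mol above the reactant at its lowest located minimum, in free energy (harmonic, 1 atm) at ωB97M-V/def2-TZVP//B3LYP-D3(BJ)/def2-SVP in the gas phase. Beside it, going from electronic energy to free energy (harmonic, 1 atm) at B3LYP-D3(BJ)/def2-SVP in the gas phase moves the barrier, counted from the reactant at its lowest located minimum, by 0.4 kcal/mol: the two values count as about the same. The treatment of low modes is the next choice, and it returns a barrier that comes to 25.2 kcal/mol above the reactant at its lowest located minimum, in free energy (low modes after Grimme, 1 atm) at ωB97M-V/def2-TZVP//B3LYP-D3(BJ)/def2-SVP in the gas phase. Alongside this, going from electronic energy to free energy (low modes after Grimme, 1 atm) at B3LYP-D3(BJ)/def2-SVP in the gas phase moves the barrier, counted from the reactant at its lowest located minimum, by 0.6 kcal/mol: the two values count as about the same. The standard state is the remaining choice, with a barrier that comes to 25.4 kcal/mol above the reactant at its lowest located minimum, in free energy (harmonic, 1 M) at ωB97M-V/def2-TZVP//B3LYP-D3(BJ)/def2-SVP in the gas phase. The other treatment of the vibrations returns a barrier that comes to 25.2 kcal/mol above the reactant at its lowest located minimum, in free energy (low modes after Grimme, 1 M) at ωB97M-V/def2-TZVP//B3LYP-D3(BJ)/def2-SVP in the gas phase.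

What do other levels give on unchanged geometries? On the geometries optimised at B3LYP-D3(BJ)/def2-SVP, the saddle point's and those of the minima on both sides, the barrier in electronic energy above the reactant at its lowest located minimum in the gas phase comes to 27.7 kcal/mol at B3LYP-D3(BJ)/def2-SVP, 26.1 kcal/mol at M06-2X/def2-TZVP, 26.2 kcal/mol at ωB97X-D/6-311+G(d,p), 26.3 kcal/mol at ωB97X-D/def2-SVP and 25.8 kcal/mol at ωB97M-V/def2-TZVP. Each can be set against the level of the optimisation. For the first of these comparisons, going from B3LYP-D3(BJ)/def2-SVP to M06-2X/def2-TZVP//B3LYP-D3(BJ)/def2-SVP, in electronic energy in the gas phase, lowers the barrier, counted from the reactant at its lowest located minimum, by 1.6 kcal/mol. In the second, going from B3LYP-D3(BJ)/def2-SVP to ωB97X-D/6-311+G(d,p)//B3LYP-D3(BJ)/def2-SVP, in electronic energy in the gas phase, lowers the barrier, counted from the reactant at its lowest located minimum, by 1.5 kcal/mol. In the third, going from B3LYP-D3(BJ)/def2-SVP to ωB97X-D/def2-SVP//B3LYP-D3(BJ)/def2-SVP, in electronic energy in the gas phase, lowers the barrier, counted from the reactant at its lowest located minimum, by 1.4 kcal/mol.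

What remains is where the step leads, which is to `BN(C)C(CC)CC`. The step ends with a reaction energy that comes to -22.5 kcal/mol between the minima at the two ends of the path, in electronic energy at B3LYP-D3(BJ)/def2-SVP in the gas phase. The path closes on a reaction energy that comes to -22.8 kcal/mol between the minima at the two ends of the path, in electronic energy at ωB97M-V/def2-TZVP//B3LYP-D3(BJ)/def2-SVP in the gas phase.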